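In `COC(=O)[CH2:3][CH2:2][Se@@:5](C)=[O:9]>>COC(=O)[CH:3]=[CH2:2].C[Se:5][OH:9]`, you have to make H3-O9 and break H3-C3 and C2-Se5. The step drawn here, read from left to right, is a selenoxide syn elimination. What do you start from? `COC(=O)[CH2:3][CH2:2][Se@@:5](C)=[O:9]` is a methyl ester whose chain runs from the ester group on C3, which also carries H3, through the methylene carbon C2 to Se5. And what sits on the selenium? You find a methyl group and O9, drawn doubly bonded, and Se5 is drawn with a defined configuration. Meanwhile C3-C2 rises to a double bond and Se5-O9 drops to a single bond. What comes out? You get methyl acrylate, `[CH2:2]=[CH:3]C(=O)OC`, and `C[Se:5][OH:9]`, in which Se5 keeps its methyl group and O9 bears the former H3. At the saddle point the reacting atoms form a ring of five atoms, with the ester carbonyl group s-trans to the forming C3-C2 double bond. Barriers are told in electronic energy, at B3LYP-D3(BJ)/def2-SVP; a barrier is counted from the reactant at its lowest located minimum; every structure stays as optimised in the gas phase; a solvent model changes the energy alone. This step's barrier is 14.9 kcal/mol in the gas phase and 15.8 kcal/mol in a conductor-like polarizable continuum model of acetonitrile, and the shift is +0.9 kcal/mol. Across the 134 steps counted in this class, a median shift of +2.1 kcal/mol is found, and a span of +0.8 kcal/mol to +3.0 kcal/mol for eight of ten; this step, itself counted, lies within that span. Where a further step of this class comes in, the class's rule gives that step's barrier in the conductor-like model of acetonitrile as the one in the gas phase plus 2.1 kcal/mol; the margin on that is 1.3 kcal/mol, the span's greatest distance from the median; such a margin leaves the continuum model's own error aside; at 1.3 kcal/mol the margin is over half of the median's 2.1 kcal/mol: the rule says which way the barrier shifts rather than how far. For the step at hand, 14.9 kcal/mol plus 2.1 kcal/mol gives 17.0 kcal/mol; computed in the conductor-like model of acetonitrile, the barrier is 15.8 kcal/mol; the gap, 1.2 kcal/mol, lies inside the margin; with nothing added the gap would be 0.9 kcal/mol: on this step the rule does worse than leaving the barrier as it is.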